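`C/[N+:3]([CH2-:7])=[CH:1]/c1ccc(F)cc1.[CH2:8]=[CH2:5]>>C[N:3]1[CH2:7][CH2:5][CH2:8][C@@H:1]1c1ccc(F)cc1`

`C/[N+:3]([CH2-:7])=[CH:1]/C.[CH2:8]=[CH2:5]>>C[N:3]1[CH2:7][CH2:5][CH2:8][C@H:1]1C`

The pair shown is made of two reactions of a single class: each time, from left to right as drawn, a 1,3-dipolar cycloaddition of an azomethine ylide to an alkene.

The single change between the two structures is the group on C1: 4-fluorophenyl in the 4-fluorophenyl member, methyl in the methyl member. Each left-hand side holds two molecules, an azomethine ylide and ethene. In the ylide, C1 is double-bonded to N3, which carries the positive formal charge, and C7 is a methylene end bonded to N3, carrying the negative one. Ethene is C8 double-bonded to C5. Each right-hand side holds one neutral molecule with a saturated ring of five atoms: N3, C7, C5, C8, C1. Two bonds form in both members, C1-C8 and C7-C5. C1-N3 drops to a single bond, and C8-C5 drops to a single bond. No pair of atoms bonded on the left-hand side comes apart; the formal charges on N3 and C7 are gone. The varied group sits directly on C1, an atom whose bonds change: on the left-hand side at the carbon end of the C1-N3 double bond, on the right-hand side on the ring carbon bonded to N3 and C8. In the 4-fluorophenyl member, the fluorine stands at the para position of that aryl ring, away from the atoms whose bonds change.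

Both reaction energies are defined alike: the difference between the separate, relaxed molecules of the two sides, with the left-hand side subtracted; which member has the lower, that is the more negative, reaction energy is said only for differences above 1.0 kcal/mol; the reaction energies compared are electronic ones, for the gas phase; the same structures, those optimised at B3LYP-D3(BJ)/def2-SVP, are used at both levels. For the reaction energy at B3LYP-D3(BJ)/def2-SVP the calculation returns -66.5 kcal/mol for the 4-fluorophenyl member and -68.5 kcal/mol for the methyl member; the methyl member's reaction energy is the lower of the two, by 2.0 kcal/mol. The 4-fluorophenyl member's reaction energy at ωB97M-V/def2-TZVP amounts to -73.5 kcal/mol, the methyl member's to -72.6 kcal/mol: a difference of 0.9 kcal/mol, too close to call. Subtracting the 4-fluorophenyl member's reaction energy from the methyl member's gives the energy of a formal exchange: the methyl member's reaction forwards, the 4-fluorophenyl member's backwards. The step from B3LYP-D3(BJ)/def2-SVP to ωB97M-V/def2-TZVP changes the reaction energy of the 4-fluorophenyl member by -7.0 kcal/mol and that of the methyl member by -4.1 kcal/mol; with its sign, the difference is -2.0 kcal/mol before and +0.9 kcal/mol after the change, 2.9 kcal/mol apart. In this class, where 603 pairs of 487 reactions are counted, signs aside, the median is 6.5 kcal/mol for a reaction energy's shift and 0.8 kcal/mol for a difference's change, and 1.4 kcal/mol bounds the change in eight pairs out of ten; for the 488 pairs that can be ranked at B3LYP-D3(BJ)/def2-SVP, the ranking at ωB97M-V/def2-TZVP is the same in 442, reversed in 2 and too close to call in 44; this pair is one of the pairs counted for the class. If a pair is a new one of this class, the difference at B3LYP-D3(BJ)/def2-SVP is kept as the estimate at ωB97M-V/def2-TZVP, with 1.4 kcal/mol either way covering eight cases out of ten; in 442 of the 488 ranked pairs the lower member stays the same; one reaction energy alone shifts by 6.5 kcal/mol in the median, at least double the 0.8 kcal/mol of a difference; agreement between the two settings is counted; the accuracy of either level is a separate matter. For this pair the rule is off by 2.9 kcal/mol, a miss outside the 1.4 kcal/mol that covers eight pairs in ten; the methyl member lies lower at B3LYP-D3(BJ)/def2-SVP, while at ωB97M-V/def2-TZVP no lower member can be named.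

How often such an estimate holds was counted on some computed cases of the class; for further cases it may hold less often.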